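`Fc1ccc([N:9]=[N+:3]=[N-:8])cc1.C[C:7]([N+](=O)[O-])=[CH2:6]`

Let us start with what sits on the reacting atoms. N9 carries a fluorophenyl ring, N3 stands in the middle of the azide, and N8 is the bare terminal nitrogen. On the alkene, C7 bears a nitro group and a methyl group, and C6 is a methylene end. We write the step out on the board: `Fc1ccc([N:9]=[N+:3]=[N-:8])cc1.C[C:7]([N+](=O)[O-])=[CH2:6]>>C[C@:7]1([N+](=O)[O-])[N:9](c2ccc(F)cc2)[N:3]=[N:8][CH2:6]1`. The step drawn here, read from left to right, is a 1,3-dipolar cycloaddition of an azide to an alkene. Two bonds form, N9-C7 and N8-C6. C7-C6 drops to a single bond, and N9-N3 drops to a single bond as well. The product carries a ring of five atoms: N9, N3, N8, C6 and C7.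

What height should we look for? From these structures the forecaster reasoned that the nitro group on C7 made the alkene strongly electron poor. It expected the filled azide orbital to meet the empty alkene orbital. It took those two orbitals to be largest at N8 and at C6, but was mistaken about N8, since the filled azide orbital is larger at the substituted nitrogen, N9. The nitro group should lower the barrier against a plain alkene. The aryl ring on N9 should raise it a little against an alkyl azide. The methyl group on C7 should slightly offset that electronic acceleration.

For the overall energy the forecaster reasoned that trading one pi bond of the alkene and one of the azide for two sigma bonds would be strongly downhill. Three things should temper that: the lost conjugation between the nitro group and the alkene, the quaternary centre at C7, and the cost of the new ring.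

Now we need energies. Barriers are counted from the separated molecules; unless something else is named they are given in electronic energy, in the gas phase, at ωB97M-V/def2-TZVP//B3LYP-D3(BJ)/def2-SVP. The saddle point stands at a barrier of 17.3 kcal/mol in electronic energy above the separated molecules at ωB97M-V/def2-TZVP//B3LYP-D3(BJ)/def2-SVP in the gas phase. The blind forecast of 19.0 kcal/mol for the barrier in electronic energy above the separated molecules at ωB97M-V/def2-TZVP//B3LYP-D3(BJ)/def2-SVP in the gas phase lies 1.7 kcal/mol over the calculated value and counts as a hit.

Next we keep the geometries and change the method. On the geometries optimised at B3LYP-D3(BJ)/def2-SVP, the saddle point's and those of the minima on both sides, the barrier in electronic energy above the separated molecules in the gas phase comes to 10.5 kcal/mol at B3LYP-D3(BJ)/def2-SVP, 15.4 kcal/mol at M06-2X/6-311+G(d,p), 15.9 kcal/mol at ωB97X-D/6-311+G(d,p) and 17.3 kcal/mol at ωB97M-V/def2-TZVP. We take the geometry's own method as our reference. Going from B3LYP-D3(BJ)/def2-SVP to M06-2X/6-311+G(d,p)//B3LYP-D3(BJ)/def2-SVP, in electronic energy in the gas phase, raises the barrier, counted from the separated molecules, by 4.9 kcal/mol. Going from B3LYP-D3(BJ)/def2-SVP to ωB97X-D/6-311+G(d,p)//B3LYP-D3(BJ)/def2-SVP, in electronic energy in the gas phase, raises the barrier, counted from the separated molecules, by 5.4 kcal/mol.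

Last, we surround the molecules with a continuum. We begin with one solvent under its two models. Going from the gas phase to a conductor-like polarizable continuum model of acetonitrile at B3LYP-D3(BJ)/def2-SVP, in electronic energy, raises the barrier, counted from the separated molecules, by 1.4 kcal/mol. Going from the gas phase to the SMD (solvation model based on density) continuum model of acetonitrile at B3LYP-D3(BJ)/def2-SVP, in electronic energy, moves the barrier, counted from the separated molecules, by 0.2 kcal/mol, which counts as about the same. Now the second solvent, again under two models. Going from the gas phase to a conductor-like polarizable continuum model of toluene at B3LYP-D3(BJ)/def2-SVP, in electronic energy, moves the barrier, counted from the separated molecules, by 0.9 kcal/mol, which counts as about the same. Going from the gas phase to the SMD (solvation model based on density) continuum model of toluene at B3LYP-D3(BJ)/def2-SVP, in electronic energy, moves the barrier, counted from the separated molecules, by 0.0 kcal/mol, which counts as about the same.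

Where does the step lead? The step delivers a reaction energy in electronic energy between the minima at the two ends of the path at ωB97M-V/def2-TZVP//B3LYP-D3(BJ)/def2-SVP in the gas phase that comes to -24.2 kcal/mol. We also have a reaction energy in electronic energy between the minima at the two ends of the path at B3LYP-D3(BJ)/def2-SVP in the gas phase that comes to -19.1 kcal/mol. The two sides yield a reaction energy in electronic energy between the separate, relaxed molecules of the two sides at ωB97M-V/def2-TZVP//B3LYP-D3(BJ)/def2-SVP in the gas phase that comes to -29.7 kcal/mol. The blind forecast of -28.0 kcal/mol for the reaction energy in electronic energy between the separate, relaxed molecules of the two sides at ωB97M-V/def2-TZVP//B3LYP-D3(BJ)/def2-SVP in the gas phase lies 1.7 kcal/mol over the calculated value and counts as a hit.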